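`C=C/[C:4](N)=[C:9](/[C:3](=O)O)[NH2:8]`

Notes to self on the carboxyl shift. Three atoms make up the ring of reacting atoms at the saddle point: C3, C4 and C9. C3 is the carbon of the carboxylic acid group, and it moves from one end of the C9-C4 bond to the other.

Starting structure with labels: `C=C/[C:4](N)=[C:9](/[C:3](=O)O)[NH2:8]`. C9 carries the acid group through C3 and the amino nitrogen N8. C4 carries a second amino group and the vinyl group, and it is drawn with a double bond to C9. Product: `C=C[C:4](N)([C:3](=O)O)[C-:9]=[NH2+:8]`. Here C4 holds four substituents: vinyl, amino, the acid group and C9. C9 is drawn with a formal negative charge, N8 with a formal positive charge.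

Reading the bond changes off the two drawings: C3-C4 forms. C3-C9 breaks. C9-C4 drops to a single bond. C9-N8 rises to a double bond. The whole reaction in one line: `C=C/[C:4](N)=[C:9](/[C:3](=O)O)[NH2:8]>>C=C[C:4](N)([C:3](=O)O)[C-:9]=[NH2+:8]`.

The saddle point and the minima on both sides of it were optimised at B3LYP-D3(BJ)/def2-SVP. Every other level below is a single point on those same structures.

What I want to keep for later, as questions. How high is the climb at the level of the geometries? What do the other levels give for the same climb? How much does the number move at each change of level, and which way? What do the levels give for the energy of the charge-separated product against the starting structure?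

Convention before any number: barriers are counted from the minimum at the reactant end of the path; unless something else is named they are given in electronic energy, in the gas phase, at B3LYP-D3(BJ)/def2-SVP.

Barriers, going through the levels one name after another: keeping the structures of the saddle point and of the minima on both sides as B3LYP-D3(BJ)/def2-SVP gave them, the barrier in electronic energy above the minimum at the reactant end of the path in the gas phase is 65.2 kcal/mol at B3LYP-D3(BJ)/def2-SVP, 65.3 kcal/mol at B3LYP/def2-SVP, 62.5 kcal/mol at M06-2X/def2-TZVP and 60.9 kcal/mol at ωB97M-V/def2-TZVP.

Now the reaction energies, same order of levels. At the level of the geometries the optimised minima yield a reaction energy in electronic energy between the minima at the two ends of the path at B3LYP-D3(BJ)/def2-SVP in the gas phase that comes to 45.5 kcal/mol. With the dispersion term left off, the single points have a reaction energy in electronic energy between the minima at the two ends of the path at B3LYP/def2-SVP//B3LYP-D3(BJ)/def2-SVP in the gas phase that comes to 46.4 kcal/mol. Next comes a reaction energy in electronic energy between the minima at the two ends of the path at M06-2X/def2-TZVP//B3LYP-D3(BJ)/def2-SVP in the gas phase that comes to 40.8 kcal/mol. The fourth entry is a reaction energy in electronic energy between the minima at the two ends of the path at ωB97M-V/def2-TZVP//B3LYP-D3(BJ)/def2-SVP in the gas phase that comes to 37.5 kcal/mol.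

Then the shifts of the barrier against the level of the geometries, again in that order. For the nearest relative, in electronic energy in the gas phase, the change from B3LYP-D3(BJ)/def2-SVP to B3LYP/def2-SVP//B3LYP-D3(BJ)/def2-SVP moves the barrier, counted from the minimum at the reactant end of the path, by 0.1 kcal/mol, which counts as about the same. For the next level, in electronic energy in the gas phase, the change from B3LYP-D3(BJ)/def2-SVP to M06-2X/def2-TZVP//B3LYP-D3(BJ)/def2-SVP lowers the barrier, counted from the minimum at the reactant end of the path, by 2.7 kcal/mol. And to close the list, in electronic energy in the gas phase, the change from B3LYP-D3(BJ)/def2-SVP to ωB97M-V/def2-TZVP//B3LYP-D3(BJ)/def2-SVP lowers the barrier, counted from the minimum at the reactant end of the path, by 4.3 kcal/mol.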